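The bonds to be made and broken stand in `C[C@@H:2]1[CH:3]=[C:7](c2ccccc2)[CH2:1][O:6][C:8]1=O>>C/[CH:2]=[CH:3]/[C:7](c1ccccc1)=[CH2:1].O=[C:8]=[O:6]`. The ring of the reactant has six atoms: C2, C3, C7, C1, O6 and C8. C2 carries the methyl group, C7 carries the phenyl group, C1 is a methylene carbon, and C8 is the carbonyl carbon joined to O6. Two ring bonds break, C2-C8 and C1-O6, and no bond forms between atoms that were apart.

What becomes of the bonds that remain? C2-C3 rises to a double bond, C7-C1 rises to a double bond, and O6-C8 rises to a double bond. C3-C7 drops to a single bond. C8 leaves with both of its oxygens as carbon dioxide, and C2, C3, C7 and C1 stay joined as a chain of four carbons. As drawn, from left to right, this step is a retro-hetero-Diels-Alder loss of carbon dioxide from a 3,6-dihydro-2-pyranone to a diene.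

How high is the saddle point between these two sides? It was located at B3LYP-D3(BJ)/def2-SVP in gas phase, and the minima on both sides were optimised there as well. Every other level in this text is a single point on those same structures. The level is B3LYP-D3(BJ)/def2-SVP in the gas phase and the energies are given in electronic energy, unless something else is named; a barrier is counted from the reactant at its lowest located minimum.

What does a change of level do to the barrier of this step, with the structures left as they are? The level that keeps the basis set comes next. In electronic energy in the gas phase, the change from B3LYP-D3(BJ)/def2-SVP to PBE0-D3(BJ)/def2-SVP//B3LYP-D3(BJ)/def2-SVP raises the barrier, counted from the reactant at its lowest located minimum, by 5.2 kcal/mol. And the level that changes the basis set as well? In electronic energy in the gas phase, the change from B3LYP-D3(BJ)/def2-SVP to ωB97X-D/def2-TZVP//B3LYP-D3(BJ)/def2-SVP raises the barrier, counted from the reactant at its lowest located minimum, by 4.6 kcal/mol.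

Where, then, does the barrier stand at each of the three levels? With the saddle point and the minima on both sides kept as optimised at B3LYP-D3(BJ)/def2-SVP, the barrier in electronic energy above the reactant at its lowest located minimum in the gas phase comes to 39.8 kcal/mol at B3LYP-D3(BJ)/def2-SVP, 45.0 kcal/mol at PBE0-D3(BJ)/def2-SVP and 44.4 kcal/mol at ωB97X-D/def2-TZVP.

Where do the two sides of the step lie relative to each other? The calculation has the opening of the ring at a reaction energy of 1.7 kcal/mol in electronic energy between the separate, relaxed molecules of the two sides at B3LYP-D3(BJ)/def2-SVP in the gas phase. The second level of the sequence gives a reaction energy of 8.5 kcal/mol in electronic energy between the separate, relaxed molecules of the two sides at PBE0-D3(BJ)/def2-SVP//B3LYP-D3(BJ)/def2-SVP in the gas phase. The third level gives a reaction energy of -1.5 kcal/mol in electronic energy between the separate, relaxed molecules of the two sides at ωB97X-D/def2-TZVP//B3LYP-D3(BJ)/def2-SVP in the gas phase.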